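Start with the groups on the reacting atoms, straight from the drawing: `CN(C)C(=O)c1cc[c:9]([C:1](=O)[N:7]=[N+:5]=[N-:4])cc1>>CN(C)C(=O)c1cc[c:9]([N:7]=[C:1]=O)cc1.[N:5]#[N:4]`. On the left, C1 is a carbonyl carbon with three neighbours: its oxygen, the ring carbon C9 and N7, the inner end of the azide chain. The chain runs N7, N5, N4, with a formal plus on N5 and a formal minus on N4. C9 belongs to a six-membered benzene ring, and the ring carbon opposite it carries the dimethylamide group. That group holds no labelled atom, and it appears unchanged on the right.

Now the right side. C9 is bonded to N7, N7 is double-bonded to C1, and C1 is double-bonded to its oxygen, so the ring now carries an isocyanate group. N5 and N4 have left as dinitrogen, drawn with a triple bond. Bookkeeping: two bonds break, C9-C1 and N7-N5, and one new bond forms, C9-N7. C1-N7 rises to a double bond. N5-N4 is drawn double on the left and triple on the right. So the aryl group travels from C1 to the neighbouring N7, and dinitrogen leaves from that same nitrogen.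

Counting bonds as drawn helps me keep this straight. N7 counts three bonds on each side of the arrow: on the left a single bond to C1 and a double bond to N5, on the right a single bond to C9 and a double bond to C1. C1 counts four on each side. The formal charges of the azide are gone on the right, where every atom is neutral as drawn. Nothing from outside the molecule enters: one reactant gives two products. How high is the saddle point on the way from the acyl azide to the isocyanate and dinitrogen?

Energies are electronic, at B3LYP-D3(BJ)/def2-SVP; the barrier is counted from the minimum at the reactant end of the path; each number in a solvent rests on single points at the gas-phase geometries and is set against the gas phase; 0.5 kcal/mol or less counts as about the same. The calculation finds a barrier of 40.8 kcal/mol in the gas phase. The conductor-like model lowers the barrier by 2.2 kcal/mol in acetonitrile and lowers it by 1.3 kcal/mol in toluene. SMD lowers the barrier by 1.7 kcal/mol in acetonitrile and lowers it by 0.7 kcal/mol in toluene. For toluene SMD leaves the barrier 0.6 kcal/mol above the conductor-like model's, the larger of the two gaps between the models. By charge is meant the IAO charge. The labelled atoms are the ring carbon C9, the carbonyl carbon C1 and the three azide nitrogens N7, N5 and N4; at them C9-N7 forms, C9-C1 and N7-N5 break, C1-N7 rises to a double bond and N5-N4 rises to a triple bond. Signs aside, the labelled atoms bear 0.40 e less charge at the transition state than at the reactant end of the path. In every 100 steps computed alike whose labelled atoms bear over 0.10 e less charge, signs aside, at the transition state, acetonitrile in the conductor-like model lowers the barrier in 31, raises it in 34 and leaves it about the same in 35: this step belongs to the 31 with the lower barrier; in SMD acetonitrile lowers this step's barrier. On the same geometries the more reliable ωB97M-V/def2-TZVP gives this step a gas-phase barrier of 31.7 kcal/mol.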